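I start with the ring of six reacting atoms at the saddle point, and I write the reaction down to see them: `Br/[CH:7]=[CH:1]/[CH:2]=[CH2:4].CC[C:9](C=O)=[CH2:5]>>CC[C@:9]1(C=O)[C@H:7](Br)[CH:1]=[CH:2][CH2:4][CH2:5]1`. As drawn, from left to right, this step is a Diels-Alder reaction.

I read the labels. C7 carries the bromine and is double-bonded to C1. C2 is double-bonded to C4, and a single bond joins C2 to C1. In the other molecule, C9 carries the ethyl group and the formyl group and is double-bonded to C5.

Now I count what must change. Two bonds form: C4-C5 and C7-C9. C1-C7 drops to a single bond. C4-C2 drops to a single bond. C5-C9 drops to a single bond. C2-C1 rises to a double bond. The drawn product has a carbon ring of six members. This saddle point is exo, with the formyl group s-cis to the reacting C5-C9 double bond.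

The saddle point and the minima on both sides were optimised at B3LYP-D3(BJ)/def2-SVP. Every other level here is a single point on those geometries. Unless something else is named, an energy here is an electronic energy at B3LYP-D3(BJ)/def2-SVP in the gas phase and a barrier is counted from the separated molecules.

I have three questions. What does going to B3LYP-D3(BJ)/def2-TZVP do to the barrier? What does going to ωB97X-D/def2-TZVP do to it? How high is the barrier at each level?

I take the first of those two levels now. Going from B3LYP-D3(BJ)/def2-SVP to B3LYP-D3(BJ)/def2-TZVP//B3LYP-D3(BJ)/def2-SVP, in electronic energy in the gas phase, raises the barrier, counted from the separated molecules, by 3.8 kcal/mol. I move on to the second. Going from B3LYP-D3(BJ)/def2-SVP to ωB97X-D/def2-TZVP//B3LYP-D3(BJ)/def2-SVP, in electronic energy in the gas phase, raises the barrier, counted from the separated molecules, by 7.9 kcal/mol.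

Now the barriers, with the geometry's own level in front. The calculation there gives a 10.8 kcal/mol barrier at B3LYP-D3(BJ)/def2-SVP in the gas phase, in electronic energy, above the separated molecules. For the first single point I write down a 14.6 kcal/mol barrier at B3LYP-D3(BJ)/def2-TZVP//B3LYP-D3(BJ)/def2-SVP in the gas phase, in electronic energy, above the separated molecules. For the second I write down an 18.7 kcal/mol barrier at ωB97X-D/def2-TZVP//B3LYP-D3(BJ)/def2-SVP in the gas phase, in electronic energy, above the separated molecules.

One quantity remains for each level: the energy between the two sides of the step. I begin again at the geometry's own level, with a -43.8 kcal/mol reaction energy at B3LYP-D3(BJ)/def2-SVP in the gas phase, in electronic energy, between the separate, relaxed molecules of the two sides. Next comes a -35.8 kcal/mol reaction energy at B3LYP-D3(BJ)/def2-TZVP//B3LYP-D3(BJ)/def2-SVP in the gas phase, in electronic energy, between the separate, relaxed molecules of the two sides. Then I note a -42.6 kcal/mol reaction energy at ωB97X-D/def2-TZVP//B3LYP-D3(BJ)/def2-SVP in the gas phase, in electronic energy, between the separate, relaxed molecules of the two sides.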